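The bonds at stake in `C[CH:9]1O[C:4]1(C)[CH:7](N)[OH:6]>>C[CH:9]1O[C:4](C)([OH:6])[CH:7]1N` are four: C7-C9 and C4-O6 form, C4-C9 and C7-O6 break. Read the left side atom by atom. A three-membered ring holds C4, C9 and an oxygen. C9 carries a methyl group and a hydrogen. C4 carries a methyl group and C7. C7 stands outside the ring with an amino group, a hydrogen and O6, the oxygen of a hydroxyl group. On the right side the ring has four members: C4, C7, C9 and the same ring oxygen. O6 now stands on C4, which keeps its methyl group, and the amino group stays on C7. So C9 moves from C4 to C7, and O6 moves from C7 to C4, while the ring oxygen keeps its two bonds to C4 and C9. The reacting atoms C4, C7, O6 and C9 form a ring of four atoms at the transition state.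

Two conventions come with the numbers. What follows is electronic energy at B3LYP-D3(BJ)/def2-SVP in the gas phase wherever nothing else is named, with each barrier counted from the minimum at the reactant end of the path. For the bonds, by bond order is meant the Wiberg bond order in the IAO basis.

Where does the transition state lie? The transition state lies at 46% of the stretch of the path in which the bonds change. The atoms to watch there are C4 and C7. 46% into the stretch of the path in which the bonds change, the electronic energy at B3LYP-D3(BJ)/def2-SVP in the gas phase stands at 86.5 kcal/mol above the minimum at the reactant end of the path; C7-C9 is 2.47 Å long (bond order 0.18), C4-O6 is 1.87 Å long (0.38), C4-C9 is 1.87 Å long (0.39), C7-O6 is 2.24 Å long (0.18).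

How high is that saddle point? The calculation gives an 86.5 kcal/mol barrier in electronic energy above the minimum at the reactant end of the path at B3LYP-D3(BJ)/def2-SVP in the gas phase. Beside that stands a 91.3 kcal/mol barrier in electronic energy above the minimum at the reactant end of the path at ωB97M-V/def2-TZVP//B3LYP-D3(BJ)/def2-SVP in the gas phase.

Which bonds have come further at the transition state? C4-C9 is further along than C4-O6 at the transition state, and at the transition state, C4-O6 is less advanced than C7-O6. C4-C9 is further along than C7-C9 at the transition state, and C7-O6 is further along than C7-C9 at the transition state.

How far have the bond changes come there overall? Judged by how far the bond changes have come at the transition state, 49% on average (under 40% early, over 60% late), the transition state is central; the per cent of the stretch says where it lies on the way, which is another measure.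

How far along the stretch does each bond reach its midpoint? C7-O6 is half changed at 27% of the stretch of the path in which the bonds change, and C4-C9 is half changed at 42% of that stretch. For the bonds that form, C4-O6 is half changed at 51% of that stretch, and C7-C9 is half changed at 62% of that stretch.

Do the four bonds change together or one after the other? Along the path C4-O6 lags behind C7-O6, and along the path C7-O6 changes before C7-C9. Along the path C4-C9 changes before C7-C9. The path has a single stage.

Now look at C7-C9, the bond that closes the four-membered ring, and at C4-O6, the new bond to the hydroxyl oxygen. 100% into the stretch of the path in which the bonds change, the electronic energy at B3LYP-D3(BJ)/def2-SVP in the gas phase stands at 28.7 kcal/mol above the minimum at the reactant end of the path; C7-C9 is 1.92 Å long (bond order 0.82), C4-O6 is 1.38 Å long (1.01), C4-C9 is 2.14 Å long (0.02), C7-O6 is 2.50 Å long (0.04).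

The point at 100% of that stretch is not the path's end: its energy stands 37.6 kcal/mol above the minimum at the product end of the path. The step comes with a reaction energy of -8.9 kcal/mol in electronic energy between the minima at the two ends of the path at B3LYP-D3(BJ)/def2-SVP in the gas phase.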